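The bonds to be made and broken can be read from the labels of `COC(=O)CN1C(=O)[CH:3]=[CH:5]C1=O.FC(F)(F)[C:1](=[O:6])[O:4][OH:7]>>COC(=O)CN1C(=O)[C@@H:3]2[C@H:5](C1=O)[O:7]2.FC(F)(F)[C:1]([OH:6])=[O:4]`. C3-O7 and C5-O7 form, and with them O7 closes a ring onto C3 and C5. O7-O4 breaks, and O7-H7 breaks as well, while H7-O6 forms on the oxygen that stood doubly bound to C1. C3-C5 drops to a single bond, C1-O6 drops to a single bond, and O4-C1 rises to a double bond. As drawn, from left to right, this step is an epoxidation of an alkene by a peracid (the Prilezhaev reaction).

The molecule with the double bond is a five-membered ring of four carbons and one nitrogen; two carbonyl groups flank the double bond, and a methylene group bearing the ester group stands on the nitrogen. The other reactant carries a trifluoromethyl group on its carbonyl carbon. Neither the ester group nor the trifluoromethyl group changes its bonds as drawn.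

The saddle point of this step and the minima on both sides of it were optimised at B3LYP-D3(BJ)/def2-SVP, and every other level here is a single point on those structures. How high is the barrier at the geometry's own level? What do the other two levels give on the same structures? And how far, and in which direction, does each of them lie from the first number?

What follows is electronic energy at B3LYP-D3(BJ)/def2-SVP in the gas phase, with each barrier counted from the separated molecules, wherever nothing else is named. The step has a barrier of 14.1 kcal/mol in electronic energy above the separated molecules at B3LYP-D3(BJ)/def2-SVP in the gas phase. One of the single points yields a barrier of 29.6 kcal/mol in electronic energy above the separated molecules at M06-2X/6-31G(d)//B3LYP-D3(BJ)/def2-SVP in the gas phase. The other yields a barrier of 23.0 kcal/mol in electronic energy above the separated molecules at PBE0-D3(BJ)/def2-TZVP//B3LYP-D3(BJ)/def2-SVP in the gas phase.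

The same question stands for the far end of the path, with the two products `COC(=O)CN1C(=O)[C@H]2O[C@H]2C1=O` and `O=C(O)C(F)(F)F` apart from each other. Here the calculation finds a reaction energy that comes to -44.3 kcal/mol in electronic energy between the separate, relaxed molecules of the two sides at B3LYP-D3(BJ)/def2-SVP in the gas phase. The first single point brings a reaction energy that comes to -50.6 kcal/mol in electronic energy between the separate, relaxed molecules of the two sides at M06-2X/6-31G(d)//B3LYP-D3(BJ)/def2-SVP in the gas phase. The second brings a reaction energy that comes to -47.1 kcal/mol in electronic energy between the separate, relaxed molecules of the two sides at PBE0-D3(BJ)/def2-TZVP//B3LYP-D3(BJ)/def2-SVP in the gas phase.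

What remains is the distance between each single-point barrier and the barrier at the geometry's own level, taken in the same order of levels. Set against B3LYP-D3(BJ)/def2-SVP, M06-2X/6-31G(d)//B3LYP-D3(BJ)/def2-SVP raises the barrier, counted from the separated molecules, by 15.5 kcal/mol; both barriers are in electronic energy in the gas phase. Set against B3LYP-D3(BJ)/def2-SVP, PBE0-D3(BJ)/def2-TZVP//B3LYP-D3(BJ)/def2-SVP raises the barrier, counted from the separated molecules, by 8.9 kcal/mol; both barriers are in electronic energy in the gas phase.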